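Start with what sits on the atoms that react. In `c1ccc([C:6]#[N+:4][S-:1])cc1.CO[C:5]#[C:3]C>>CO[c:5]1[c:6](-c2ccccc2)[n:4][s:1][c:3]1C` one partner is a chain of three atoms, S1, N4 and C6, with sulfur at one end and carbon at the other. C6 carries a phenyl group and is drawn with a triple bond to N4. N4 carries the formal positive charge and S1 the formal negative charge. The other partner, `C[C:3]#[C:5]OC`, is an alkyne whose two triple-bonded carbons are C5 and C3. C5 carries a methoxy group through its oxygen, and C3 carries a methyl group. The labels pair the ends: C6 with C5, S1 with C3.

Which bonds change as drawn? Two bonds form, C6-C5 and S1-C3, and no bond is drawn as breaking. N4 stays attached to both C6 and S1, and C5 stays attached to C3. The product `COc1c(-c2ccccc2)nsc1C` is a five-membered ring of three carbons, one nitrogen and one sulfur. Around that ring the methoxy group, the phenyl group and the methyl group stay on the carbons that brought them in.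

What differs across the series? Only the group on C6. The alkyne is the same in all four members, and every change sits on the aryl ring attached to C6. The phenyl member, `[S-:1][N+:4]#[C:6]c1ccccc1`, has no halogen on that ring. The 4-chlorophenyl member, `[S-:1][N+:4]#[C:6]c1ccc(Cl)cc1`, has one chlorine on the ring carbon opposite the one bonded to C6. The 2-fluorophenyl member, `Fc1ccccc1[C:6]#[N+:4][S-:1]`, has one fluorine on the ring carbon next to the one bonded to C6. The pentafluorophenyl member, `Fc1c(F)c(F)c([C:6]#[N+:4][S-:1])c(F)c1F`, has fluorine on all five remaining ring carbons. As drawn, the members fall into three groups: no halogen, a single halogen at either of two positions, and five halogens. The atoms S1, N4, C6, C5 and C3 are the same in each.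

What would one expect from these drawings alone? The forecaster reasoned that the methoxy group on C5 would push electron density onto C3. It reasoned that the alkyne would then feed electrons into the empty orbital of the other partner. Any group that pulled density out of that partner should therefore bring the transition state down. The forecaster judged that the pentafluorophenyl group would be the strongest acceptor of the set and would give the lowest barrier. The para chlorine was thought to act as a clear net acceptor, which would put the 4-chlorophenyl member next. The forecaster argued that the single fluorine of the 2-fluorophenyl member would withdraw from close range and that its lone pairs would donate back, and that member should come third. The phenyl ring should offer no withdrawing help, and the phenyl member should have the highest barrier.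

How high are the barriers? For the energies, what follows is electronic energy at ωB97M-V/def2-TZVP on geometries from B3LYP-D3(BJ)/def2-SVP in the gas phase, with each barrier counted from the separated molecules, wherever nothing else is named. The blind forecast that the barriers would rise in the order the pentafluorophenyl member, the 4-chlorophenyl member, the 2-fluorophenyl member and the phenyl member holds as far as the calculation tells them apart: in rising order of the barrier in electronic energy above the separated molecules at ωB97M-V/def2-TZVP//B3LYP-D3(BJ)/def2-SVP in the gas phase: the pentafluorophenyl member, 11.0 kcal/mol; the 2-fluorophenyl member, 13.4 kcal/mol, and the 4-chlorophenyl member, 13.4 kcal/mol, and the phenyl member, 14.0 kcal/mol, about the same. The calculation has a range of 3.0 kcal/mol between the lowest and the highest value of the barrier in electronic energy above the separated molecules at ωB97M-V/def2-TZVP//B3LYP-D3(BJ)/def2-SVP in the gas phase in the series. Beside it stands a range of 2.4 kcal/mol between the lowest and the highest value of the barrier in electronic energy above the separated molecules at B3LYP-D3(BJ)/def2-SVP in the gas phase in the series.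

Does the reaction energy change along with the barrier from member to member? In rising order of the reaction energy in electronic energy between the separate, relaxed molecules of the two sides at ωB97M-V/def2-TZVP//B3LYP-D3(BJ)/def2-SVP in the gas phase: the pentafluorophenyl member, -93.8 kcal/mol; the 4-chlorophenyl member, -91.7 kcal/mol; the phenyl member, -90.5 kcal/mol, and the 2-fluorophenyl member, -90.2 kcal/mol, about the same.

What of the point between the two sides of the reaction, where the new bonds are still forming? For what comes next on how far the bonds have come, bond orders are Wiberg bond orders in the IAO basis, at B3LYP-D3(BJ)/def2-SVP. The transition state is early in all four members.

How long are the forming bonds at that point? Take S1-C3 on its own: in rising order of the length of S1-C3 at the transition state: the phenyl member, 2.78 Å, and the 2-fluorophenyl member, 2.79 Å, and the 4-chlorophenyl member, 2.79 Å, about the same; the pentafluorophenyl member, 2.85 Å. Then comes C6-C5 in the same four structures. The optimised geometries have C6-C5 at 2.30 Å at the transition state of the phenyl member and C6-C5 at 2.30 Å at the transition state of the 4-chlorophenyl member. The remaining pair has C6-C5 at 2.29 Å at the transition state of the 2-fluorophenyl member and C6-C5 at 2.26 Å at the transition state of the pentafluorophenyl member.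

One question is left: how evenly do the two new bonds change within a member? C6-C5 has covered 19% of the way to its product bond order at the transition state of the phenyl member, and S1-C3 has covered 18% of the way to its product bond order. C6-C5 and S1-C3 are about equally far along at the transition state of the phenyl member. C6-C5 and S1-C3 are about equally far along at the transition state of the 4-chlorophenyl member, and at the transition state of the 2-fluorophenyl member, C6-C5 and S1-C3 are about equally far along. The remaining member has its own pair of values. C6-C5 has covered 19% of the way to its product bond order at the transition state of the pentafluorophenyl member, and S1-C3 has covered 17% of the way to its product bond order.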